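The forecaster thought first of a chain that throws out its two middle carbons. The reactant is `[H]/N=C\CCN(C)O`, with labels `[H]/N=[CH:5]\[CH2:2][CH2:1][N:7](C)O`. The products are `[CH2:2]=[CH2:1]` and `[H]/N=[CH:5]\[N:7](C)O`. As drawn, C5 is the imine carbon, C2 and C1 are the two methylene groups, and N7 is the nitrogen that carries a methyl group and a hydroxyl group. N7-C5 forms, C2-C5 breaks and C1-N7 breaks, while C1-C2 rises to a double bond. The reacting atoms C5, C2, C1 and N7 make up a ring of four atoms at the saddle point.

The forecaster reasoned that a four-centre fragmentation of this kind should have poor orbital overlap and a cramped geometry. It therefore expected a very tall barrier. The forecaster thought that three things would ease it somewhat. The lone pair on N7 could attack the imine carbon C5. The bond from carbon to the hydroxylamine nitrogen was thought to be fairly weak. The product amidine should be stabilised by sharing of the nitrogen lone pair with the imine. With these allowances the forecaster judged that the barrier would sit toward the bottom of its range for such fragmentations.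

For the geometry the forecaster pictured N7 as having to leave C1 largely before it could bind C5. It expected C1-N7 to be strongly stretched for that reason. The forecaster argued that C2-C5 is a strong carbon-carbon bond, so that its stretch should be the smaller of the two. The forecaster concluded that two breaking bonds stretched that much would make the transition state look like the products, and it expected a late one.

The saddle point and the energies are the RGD1 data set's: electronic energies at B3LYP-D3/TZVP in the gas phase, each side as the set optimised it, each molecule on its own. The set assigned the saddle point to this reaction with a trained classifier and reports no path followed from it at a DFT level. Bond orders (Wiberg, IAO basis) and IAO charges are ours, at B3LYP-D3(BJ)/def2-SVP on the set's geometries.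

The optimised saddle point shows a C1-N7 distance of 1.69 Å at the transition state. For this carbon-nitrogen bond, the forecast of 2.30 Å for C1-N7 was 0.61 Å too long. Across the ring the calculation finds a C2-C5 distance of 2.29 Å. The forecast of 2.10 Å for C2-C5 was 0.19 Å too short. The new bond is there with an N7-C5 distance of 1.54 Å. The bond orders say how the two breaking bonds stand to each other: the bond order of C1-N7 at the transition state, 0.67, is larger than that of C2-C5, 0.29. The ethene fragment has C1-C2 with a bond order of 1.24 at the transition state.

How far has each bond come? In shares of the change, N7-C5 stands at 73% of its change in bond order, and C2-C5 stands at 71% of its change in bond order. For the third bond, C1-N7 stands at 34% of its change in bond order. Over the whole ring, on average the three forming and breaking bonds stand at 60% of their change in bond order. On the look of the saddle point, the blind forecast that the transition state would be late does not hold: this is a central transition state.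

Now the energies. The step has a reaction energy of 16.0 kcal/mol. The way back, ethene inserting into the amidine, has a reverse barrier above the separate products that comes to 52.9 kcal/mol. In the forward direction the computed climb is a barrier above the reactant that comes to 68.9 kcal/mol. Set against that value, the blind forecast of 85.0 kcal/mol for the barrier was 16.1 kcal/mol too high.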